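Question: what is meant by "the barrier" of the step `C/[CH:2]=[N+:3](/C)[O-:7].CC[N:9]=[C:5]=[S:1]>>CC/[N:9]=[C:5]1\[O:7][N:3](C)[C@H:2](C)[S:1]1`, when one and the same saddle point can be quoted as several different numbers?

The answer starts with the bonds. Two bonds have to be made: C2-S1 forms, joining the carbon of the nitrone to the sulfur of the isothiocyanate, and O7-C5 forms, joining the oxygen of the nitrone to the carbon of the isothiocyanate group. Nothing has to break outright, yet two drawn double bonds give way: C2-N3 drops to a single bond, and S1-C5 drops to a single bond. The formal charges on N3 and O7 are gone in the drawn product. That product carries a five-membered ring. The step drawn here, read from left to right, is a 1,3-dipolar cycloaddition of a nitrone to an isothiocyanate. This way round at the carbon-sulfur double bond is one of several ways in which these two partners could add: at either double bond of the isothiocyanate group, and either way round at each; calculation alone does not settle which way such partners take in an experiment.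

Several questions now stand open. How high does the saddle point lie? From which starting point is that height counted? What happens to it when the same structures are taken at other levels? And where does the step lead?

Any height needs a convention, and here energies are given in electronic energy at ωB97M-V/def2-TZVP//B3LYP-D3(BJ)/def2-SVP in the gas phase and a barrier is counted from the separated molecules, unless something else is named. The calculation gives the step a barrier that comes to 10.5 kcal/mol above the separated molecules, in electronic energy at ωB97M-V/def2-TZVP//B3LYP-D3(BJ)/def2-SVP in the gas phase.

The two partners can also be taken together, as the minimum at the reactant end of the path, and that minimum is a starting point of its own. From there the computed value is a barrier that comes to 19.6 kcal/mol above the complex of the two partners, in electronic energy at ωB97M-V/def2-TZVP//B3LYP-D3(BJ)/def2-SVP in the gas phase. How far apart do the two zeros lie at the level of the geometry? Counted from the complex of the two partners the barrier in electronic energy at B3LYP-D3(BJ)/def2-SVP in the gas phase is 11.7 kcal/mol higher than counted from the separated molecules. One caution: in a basis of this size each partner borrows the other's basis functions once the two are close, which lowers the complex and the transition state by a few kcal/mol against the separated molecules (basis-set superposition).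

The next thing to vary is the level. The structures remain those of the one optimisation, and the zero returns to the separated molecules. One set of structures, the saddle point and the minima on both sides as optimised at B3LYP-D3(BJ)/def2-SVP, gives a barrier in electronic energy above the separated molecules in the gas phase of 7.7 kcal/mol at B3LYP-D3(BJ)/def2-SVP, 13.0 kcal/mol at B3LYP-D3(BJ)/def2-TZVP, 10.4 kcal/mol at ωB97X-D/def2-SVP, 15.3 kcal/mol at ωB97X-D/def2-TZVP and 10.5 kcal/mol at ωB97M-V/def2-TZVP.

Each of these values can then be held against the level of the geometry itself. With the functional kept, set against B3LYP-D3(BJ)/def2-SVP, B3LYP-D3(BJ)/def2-TZVP//B3LYP-D3(BJ)/def2-SVP raises the barrier, counted from the separated molecules, by 5.3 kcal/mol; both barriers are in electronic energy in the gas phase. With the basis set kept, set against B3LYP-D3(BJ)/def2-SVP, ωB97X-D/def2-SVP//B3LYP-D3(BJ)/def2-SVP raises the barrier, counted from the separated molecules, by 2.7 kcal/mol; both barriers are in electronic energy in the gas phase. With both changed, set against B3LYP-D3(BJ)/def2-SVP, ωB97X-D/def2-TZVP//B3LYP-D3(BJ)/def2-SVP raises the barrier, counted from the separated molecules, by 7.6 kcal/mol; both barriers are in electronic energy in the gas phase.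

What remains is where the step leads. The step has a reaction energy that comes to -1.3 kcal/mol between the minima at the two ends of the path, in electronic energy at B3LYP-D3(BJ)/def2-SVP in the gas phase. The same path shows a reaction energy that comes to -9.7 kcal/mol between the minima at the two ends of the path, in electronic energy at ωB97M-V/def2-TZVP//B3LYP-D3(BJ)/def2-SVP in the gas phase.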